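The question is how the two orientations in which `C[N-][N+]#CC(F)(F)F` can add to `C#CC[Si](C)(C)C` compare at their transition states. In `C[N-:3][N+:9]#[C:2]C(F)(F)F` the trifluoromethyl group sits on C2 and a methyl group sits on N3, with N9 linking these two ends; N3 carries the formal negative charge and N9 the formal positive one. In `C[Si](C)(C)C[C:4]#[CH:1]` the trimethylsilylmethyl group sits on C4, while C1 carries a hydrogen. Two bonds form on each path, and the paths differ in which carbon of the triple bond meets which end of the other molecule. The substituted carbon at carbon path, `C[N-:3][N+:9]#[C:2]C(F)(F)F.C[Si](C)(C)C[C:4]#[CH:1]>>C[Si](C)(C)C[c:4]1[c:2](C(F)(F)F)[n:9][n:3](C)[cH:1]1`, forms C2-C4 and N3-C1. Its product, `Cn1cc(C[Si](C)(C)C)c(C(F)(F)F)n1`, has the carbon bearing the silylmethyl group bonded to the carbon bearing the trifluoromethyl group. The substituted carbon at nitrogen path, `C[N-:3][N+:9]#[C:2]C(F)(F)F.C[Si](C)(C)C[C:4]#[CH:1]>>C[Si](C)(C)C[c:4]1[n:3](C)[n:9][c:2](C(F)(F)F)[cH:1]1`, forms C2-C1 and N3-C4. Its product, `C[n:3]1[n:9][c:2](C(F)(F)F)[cH:1][c:4]1C[Si](C)(C)C`, has the carbon bearing the silylmethyl group bonded to the methylated nitrogen. Both products hold a five-membered ring of C1, C2, C4, N3 and N9.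

From these structures the forecaster reasoned that the trifluoromethyl group would make C2 the electrophilic end of the dipole and leave N3 the electron-rich end. It reasoned that the carbon-silicon bond near the triple bond would donate into the pi system and place the nucleophilic character on C1. That pairing would join C2 to C1 and N3 to C4. The forecaster argued that the other orientation would force the two largest substituents together at C2-C4. The forecaster expected that the substituted carbon at nitrogen path would have the lower barrier. The setting, unless another is named: electronic energy, ωB97M-V/def2-TZVP//B3LYP-D3(BJ)/def2-SVP, the gas phase, with a barrier measured from the separated molecules. The blind forecast that the substituted carbon at nitrogen path would have the lower barrier does not hold: the barrier in electronic energy above the separated molecules at ωB97M-V/def2-TZVP//B3LYP-D3(BJ)/def2-SVP in the gas phase on the substituted carbon at nitrogen path, 8.8 kcal/mol, and that on the substituted carbon at carbon path, 9.0 kcal/mol, are about the same.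

Both transition states hold a ring of five reacting atoms. Charges are IAO charges and bond orders are Wiberg bond orders in the IAO basis, at B3LYP-D3(BJ)/def2-SVP. For the two bonds that form, the calculation finds lengths of 2.36 Å for C2-C4 and 2.42 Å for N3-C1 at the transition state of the substituted carbon at carbon path. At the transition state of the substituted carbon at carbon path, C2-C4 and N3-C1 are about equally far along. The other orientation comes to lengths of 2.06 Å for C2-C1 and 3.10 Å for N3-C4 at the transition state of the substituted carbon at nitrogen path. At the transition state of the substituted carbon at nitrogen path, N3-C4 is less advanced than C2-C1. How far has each reaction come at that point? The transition state is early in both paths.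

Now the two barriers set side by side: the barrier in electronic energy above the separated molecules at ωB97M-V/def2-TZVP//B3LYP-D3(BJ)/def2-SVP in the gas phase of the substituted carbon at carbon path and that of the substituted carbon at nitrogen path lie 0.2 kcal/mol apart, which counts as about the same. On the question posed at the start, the substituted carbon at nitrogen path and the substituted carbon at carbon path lie too close to name a winner.

What do the charges show at the two saddle points? At the carbon end of the first molecule, the charge on C2 at the transition state of the substituted carbon at nitrogen path, -0.08 e, and that at the transition state of the substituted carbon at carbon path, -0.08 e, are about the same. At its nitrogen end, the charge on N3 at the transition state of the substituted carbon at carbon path, -0.16 e, is more positive than that at the transition state of the substituted carbon at nitrogen path, -0.23 e. The two carbons of the former triple bond show C4 with a charge of -0.03 e at the transition state of the substituted carbon at carbon path and C1 with a charge of -0.25 e. Those two atoms on the other path show C4 with a charge of 0.05 e at the transition state of the substituted carbon at nitrogen path and C1 with a charge of -0.24 e.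

And the barriers from the method that supplied the geometries? The barrier in electronic energy above the separated molecules at B3LYP-D3(BJ)/def2-SVP in the gas phase on the substituted carbon at carbon path, 3.3 kcal/mol, is higher than that on the substituted carbon at nitrogen path, 1.1 kcal/mol. Finally the two products: the reaction energy in electronic energy between the separate, relaxed molecules of the two sides at ωB97M-V/def2-TZVP//B3LYP-D3(BJ)/def2-SVP in the gas phase on the substituted carbon at carbon path, -115.7 kcal/mol, is higher than that on the substituted carbon at nitrogen path, -118.1 kcal/mol.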